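`N[C@H:5]1[CH2:2][C@@H:9](N)[CH2:4]1`

Which of the bonds C5-C2, C9-C4, C5-C4 and C9-C2 have to be broken, and which made double, in `N[C@H:5]1[CH2:2][C@@H:9](N)[CH2:4]1>>N[CH:5]=[CH2:4].N[CH:9]=[CH2:2]`? Two carbon-carbon bonds break and two carbon-carbon single bonds become double bonds: this step and the other members of its class, steps that start from one molecule, taken from two public data sets and computed anew, share this pattern of bonds. Membership goes by the changing bonds and by which of them share an atom, not by what else the molecule bears; the largest member has 10 non-hydrogen atoms.

What is the starting molecule? The reactant `N[C@H:5]1[CH2:2][C@@H:9](N)[CH2:4]1` is a diaminocyclobutane, a single molecule with a ring of four carbon atoms that runs C5, C2, C9, C4 and back to C5.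

What sits on those ring atoms? C5 and C9 stand across the ring from each other, and each bears one amino group and one hydrogen. Each is a stereocentre as drawn. C2 and C4 lie between them as methylene groups, with two hydrogens apiece.

Which role does each ring bond take? All four carbon-carbon bonds of the ring have a part in the step. C5-C2 breaks and C9-C4 breaks, and these two lie across the ring from each other. C5-C4 rises to a double bond, and C9-C2 rises to a double bond.

What is new in the products? The ring is gone, and two separate molecules of ethenamine, each `C=CN`, stand in its place. One has the new double bond between C5 and C4, the other the new double bond between C9 and C2. C5 and C9 each carry an amino group and one hydrogen on a double bond, and C4 and C2 are each a methylene end.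

Gas phase, electronic energies, barriers from the minimum at the reactant end of the path; the geometries come from B3LYP-D3(BJ)/def2-SVP.

The barrier of this step: 71.9 kcal/mol at B3LYP/def2-SVP; 70.7 kcal/mol at B3LYP-D3(BJ)/def2-SVP; the move, -1.2 kcal/mol. The class's own record, 67 steps computed alike: a median move of -0.5 kcal/mol, eight of ten from -1.0 kcal/mol to -0.1 kcal/mol: this step lies under the lower end of that span. A small median move, -0.5 kcal/mol: the allowance is what to mind; for a next step of this class computed alike, add the class's median to its barrier at B3LYP/def2-SVP and allow 0.5 kcal/mol either way for the barrier at B3LYP-D3(BJ)/def2-SVP: the sum lay that near in eight of ten or more of the steps counted. 1.2 kcal/mol is this step's miss with nothing added, 0.7 kcal/mol its miss with the median added (71.9 kcal/mol gives 71.4 kcal/mol, against 70.7 kcal/mol at B3LYP-D3(BJ)/def2-SVP); the second is outside the allowance. This step belongs to the 67 steps counted.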